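The question is which bonds change in the step `Br[C:3]([CH2:2][CH2:6][CH:4]=[CH2:5])=[CH2:9]>>Br[C:3](=[CH2:2])[CH2:9][CH2:5][CH:4]=[CH2:6]` and how high its barrier is. C3 carries the bromine and stands in a double bond to the methylene end C9. Next to C3 sits C2, a methylene group, and C2 is bonded to a second methylene group, C6. C6 is bonded to C4, which carries one hydrogen and stands in a double bond to the methylene end C5. Read along the chain, the carbons run C9, C3, C2, C6, C4, C5, with a double bond at each end and the single bond C6-C2 at the centre.

The product shows what happens to these bonds. C5-C9 forms between the two end carbons, and C6-C2 breaks. C4-C6 rises to a double bond, and C2-C3 rises to a double bond. C5-C4 drops to a single bond, and C3-C9 drops to a single bond. One bond forms, one breaks, and the two double bonds change place along the chain. The reacting atoms form a ring of six atoms at the transition state, and that ring is a chair. The bromine stays on C3 on both sides of the step; the double bond at C3 runs to C9 in the reactant and to C2 in the product. C2 and C6 start as methylene groups inside the chain and finish as methylene ends, while C5 and C9 start as methylene ends and finish as methylene groups inside the chain. With the labels set aside, the two sides are the same structure, a diene with bromine on an inner carbon of one double bond.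

That leaves the height of the barrier. No structure was relaxed in a solvent: each number there rests on single points at the gas-phase geometries and is set against the gas phase; energies are electronic, at B3LYP-D3(BJ)/def2-SVP, the barrier counted from the minimum at the reactant end of the path; 0.5 kcal/mol or less counts as about the same. For this rearrangement the calculation gives a barrier of 30.9 kcal/mol in the gas phase. Acetonitrile leaves the barrier unchanged to the tenth of a kcal/mol in the conductor-like model and lowers it by 0.9 kcal/mol in SMD: the first counts as about the same as in the gas phase. Toluene leaves the barrier unchanged to the tenth of a kcal/mol in the conductor-like model and lowers it by 1.0 kcal/mol in SMD: the first counts as about the same as in the gas phase. In the conductor-like model the barrier comes out about the same in acetonitrile and in toluene: 0.0 kcal/mol apart. The charges are IAO charges. The labelled atoms are the six chain carbons C2, C3, C4, C5, C6 and C9 as drawn, and at them C5-C9 forms, C6-C2 breaks, C4-C6 and C2-C3 rise to double bonds, and C5-C4 and C3-C9 drop to single bonds. At the transition state the labelled atoms bear about as much charge, signs aside, as at the reactant end of the path. In every 100 steps computed alike whose labelled atoms bear about as much charge, signs aside, at the transition state, acetonitrile in the conductor-like model lowers the barrier in 51, raises it in 16 and leaves it about the same in 33: this step belongs to the 33 with about the same barrier; in SMD acetonitrile lowers this step's barrier.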